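How does `C=C(Cl)COC(=S)OC` turn into `C=C(Cl)CSC(=O)OC`?

Let us take it patiently and start at the reactant end of the path, where every atom stands as drawn in `CO[C:1]([O:8][CH2:6][C:2](Cl)=[CH2:9])=[S:4]`. Read that structure atom by atom. C1 carries a methoxy group, a double bond to S4 and a single bond to O8. O8 is joined to C6, a methylene carbon, and C6 is joined to C2. C2 bears the chlorine and holds a double bond to C9, a methylene end. So S4 and C9 stand at the two ends of a chain of six atoms: S4, C1, O8, C6, C2, C9.

Now go to the other side of the arrow, `CO[C:1](=[O:8])[S:4][CH2:9][C:2](Cl)=[CH2:6]`. There S4 is bonded to C9, and O8 has lost its link to C6. S4-C9 forms and O8-C6 breaks. C1-O8 rises to a double bond and S4-C1 drops to a single bond. C6-C2 rises to a double bond and C2-C9 drops to a single bond. The methoxy group stays on C1 and the chlorine stays on C2.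

The step drawn here, read from left to right, is a concerted [3,3] rearrangement of an O-allylic thiono compound to the S-allylic thiolo compound.

At the transition state of the calculation the reacting atoms form a ring of six atoms, and that ring is a chair: the six lie roughly as in the chair form of cyclohexane, not as in its boat form. The path has a single stage.

Before we walk the path, a word on how to read its numbers. Read every energy as electronic energy at B3LYP-D3(BJ)/def2-SVP in the gas phase unless the sentence names something else, and every barrier as measured from the minimum at the reactant end of the path. By bond order is meant the Wiberg bond order in the IAO basis, by charge the IAO charge.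

Where on the path does the transition state lie? The transition state comes at 37% of the stretch of the path in which the bonds change. Look there at the two bonds S4-C9 and O8-C6: once 37% of the stretch of the path in which the bonds change lies behind, the electronic energy at B3LYP-D3(BJ)/def2-SVP in the gas phase has come to 28.9 kcal/mol above the minimum at the reactant end of the path; S4-C9 measures 2.54 Å (bond order 0.32), O8-C6 measures 1.88 Å (0.44).

How high is the climb to it? The climb to this saddle point comes out as a 28.9 kcal/mol barrier at B3LYP-D3(BJ)/def2-SVP in the gas phase, in electronic energy, above the minimum at the reactant end of the path. Right beside it stands a 33.6 kcal/mol barrier at ωB97M-V/def2-TZVP//B3LYP-D3(BJ)/def2-SVP in the gas phase, in electronic energy, above the minimum at the reactant end of the path.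

How far have the forming and breaking bonds changed at the transition state? The two forming and breaking bonds have made 43% of their change in bond order at the transition state, on average: by that measure (under 40% early, over 60% late) it is central; where it lies on the way, in per cent of the stretch, is another measure.

Keep your eye on S4-C9 and O8-C6 beyond the saddle point: once 97% of the stretch of the path in which the bonds change lies behind, the electronic energy at B3LYP-D3(BJ)/def2-SVP in the gas phase has come to 7.5 kcal/mol above the minimum at the reactant end of the path; S4-C9 measures 1.98 Å (bond order 0.89), O8-C6 measures 2.45 Å (0.03).

The point at 97% of that stretch is not the path's end: its energy stands 18.7 kcal/mol above the minimum at the product end of the path. The step as drawn has a -11.2 kcal/mol reaction energy at B3LYP-D3(BJ)/def2-SVP in the gas phase, in electronic energy, between the minima at the two ends of the path.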